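Look at `C[N+:6](=[CH2:3])[C-:2](C(F)(F)F)[C:5](C(F)(F)F)=[O:9]>>C[N:6]1[CH2:3][O:9][C:5](C(F)(F)F)=[C:2]1C(F)(F)F`. You have one bond to make, C3-O9, and none that breaks outright. Around it, C5-O9 drops to a single bond, N6-C3 drops to a single bond, and C2-C5 rises to a double bond. Take a pencil and follow the atoms round: O9 of the carbonyl group joins C3, the methylene end of the iminium unit. The product, `CN1COC(C(F)(F)F)=C1C(F)(F)F`, is a ring of five atoms.

Now the change. In this reactant, `C[N+:6](=[CH2:3])[C-:2](C(F)(F)F)[C:5](C(F)(F)F)=[O:9]`, C5 bears a trifluoromethyl group. In the second reaction, `CCC[C:5]([C-:2](C(F)(F)F)[N+:6](C)=[CH2:3])=[O:9]`, the same C5 bears a propyl group, and everything else stays as it was. Where does that put the group relative to the reacting atoms? C5 takes on no new neighbour, but it is bonded directly to O9, one end of the forming bond.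

So you have three open questions. What does this swap do to the barrier? What happens at the transition state, at C3-O9 and on its two atoms? Where does each reaction end?

The setting, unless another is named: electronic energy, ωB97M-V/def2-TZVP//B3LYP-D3(BJ)/def2-SVP, the gas phase, with a barrier measured from the reactant at its lowest located minimum. For this swap at C5, the calculation finds that going from the propyl member to the trifluoromethyl member raises the barrier in electronic energy above the reactant at its lowest located minimum at ωB97M-V/def2-TZVP//B3LYP-D3(BJ)/def2-SVP in the gas phase by 2.0 kcal/mol, from 1.3 kcal/mol to 3.3 kcal/mol.

Now open up each transition state. The charges are IAO charges and the bond orders are of Wiberg's kind, in the IAO basis, at B3LYP-D3(BJ)/def2-SVP. Your eye goes to C3-O9, the one bond that is drawn as new. How far has it come? The share of its change in bond order that C3-O9 has made at the transition state of the propyl member, 30%, and that at the transition state of the trifluoromethyl member, 34%, are about the same. And where does that place the saddle point on the path? The transition state is early in both members.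

What charge sits on O9, the atom beside the group? The charge on O9 at the transition state of the trifluoromethyl member, -0.43 e, is more positive than that at the transition state of the propyl member, -0.46 e. What about C3, the other end of the new bond? The propyl member shows -0.03 e on C3 at the transition state of the propyl member, and the trifluoromethyl member shows -0.01 e on C3 at the transition state of the trifluoromethyl member.

Now go to the finished ring. Where does each step end? The reaction energy in electronic energy between the reactant and the product, each at its lowest located minimum at ωB97M-V/def2-TZVP//B3LYP-D3(BJ)/def2-SVP in the gas phase for the trifluoromethyl member, -13.1 kcal/mol, is higher than that for the propyl member, -17.5 kcal/mol.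

Finally, here is one more pair of barriers for you to set beside the first. The barrier in electronic energy above the reactant at its lowest located minimum at B3LYP-D3(BJ)/def2-SVP in the gas phase for the propyl member, 3.5 kcal/mol, is lower than that for the trifluoromethyl member, 5.9 kcal/mol.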